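`C/[N:4]=[N+:7](\C)[N-:9]C(=O)C(F)(F)F.C=CC[CH:5]=[CH2:8]>>C=CC[C@H:5]1[N:9](C(=O)C(F)(F)F)[N:7](C)[N:4](C)[CH2:8]1`

`C/[N:4]=[N+:7](\C)[N-:9]C(=O)C(F)(F)F.C[CH:5]=[CH2:8]>>C[N:4]1[N:7](C)[N:9](C(=O)C(F)(F)F)[C@@H:5](C)[CH2:8]1`

The pair shown is made of two reactions of a single class: from left to right as drawn, a 1,3-dipolar cycloaddition of an azimine to an alkene each time.

The one change between the two reactions is a single group: allyl in the allyl member, methyl in the methyl member. The left-hand side of each reaction holds two molecules. One is the same azimine in both members, an open chain of N4, N7 and N9, with a methyl group on N4, a methyl group on N7 and a trifluoroacetyl group on N9; it is drawn with a double bond N4-N7, a positive formal charge on N7 and a negative formal charge on N9. The other is the alkene: penta-1,4-diene in the allyl member, propene in the methyl member, each with a double bond C8-C5 that ends in the methylene carbon C8. The right-hand side of each reaction holds one molecule, a ring of five atoms that runs N4, N7, N9, C5, C8 and carries no formal charges. Two bonds form, N4-C8 and N9-C5, and they close that ring. N4-N7 drops to a single bond, and C8-C5 drops to a single bond. No bond breaks outright. In each member the changed group stands directly on C5, an atom whose bonds change: on the left-hand side this is an alkene carbon, on the right-hand side a ring carbon bonded to N9 and C8.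

The level B3LYP-D3(BJ)/def2-SVP and the gas phase are common to the four reaction energies; lower means further towards the negative; at 1.0 kcal/mol or less apart, two reaction energies are too close to call; a reaction energy is, for both members, the difference between the separate, relaxed molecules of the two sides, left-hand side subtracted from right-hand side; the same structures, optimised at B3LYP-D3(BJ)/def2-SVP, are used for both kinds of energy, and the harmonic frequencies come from that level; zero-point correction means adding, for each molecule, the energy that its harmonic vibrations keep at absolute zero.

For the reaction energy in electronic energy the calculation returns -44.7 kcal/mol for the allyl member and -49.9 kcal/mol for the methyl member; the methyl member's reaction energy is the lower of the two, by 5.2 kcal/mol.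

The allyl member has a reaction energy of -40.0 kcal/mol in the zero-point-corrected energy, the methyl member one of -44.8 kcal/mol; the two differ by 4.8 kcal/mol, with the methyl member the lower.

Run the methyl member's reaction forwards and the allyl member's backwards, on paper: the energy of that exchange is the methyl member's reaction energy less the allyl member's.

On going from electronic energy to the zero-point-corrected energy the reaction energy of the allyl member shifts by +4.7 kcal/mol, the one of the methyl member by +5.1 kcal/mol; the difference reads -5.2 kcal/mol in electronic energy and -4.8 kcal/mol in the zero-point-corrected energy and so changes by 0.4 kcal/mol.

For this class the count runs over 289 pairs, which draw on 214 reactions: a pair's difference changes by a median of 0.2 kcal/mol, against 4.7 kcal/mol for a reaction energy alone, both as sizes; in eight pairs out of ten the change is 0.5 kcal/mol or less; a lower member is named in electronic energy in 224 pairs; in the zero-point-corrected energy that member stays lower in 217, gives way in none, and the call is too close in 7; that count includes this pair.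

If a further pair from the class is to be judged, estimate the difference in the zero-point-corrected energy by the one in electronic energy; eight times out of ten the two lie within 0.5 kcal/mol; the ranking is kept in 217 of 224 ranked pairs; one reaction energy alone shifts by 4.7 kcal/mol in the median, at least double the 0.2 kcal/mol of a difference; the counts compare one setting with the other and give no verdict on the harmonic treatment.

Held against that rule, this pair's difference changes by 0.4 kcal/mol, within the rule's 0.5 kcal/mol; in electronic energy as in the zero-point-corrected energy, the lower reaction energy belongs to the methyl member.

How often such an estimate holds was counted on some computed cases of the class; for further cases it may hold less often.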